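In `Clc1cccc([S@@:9]([CH2:4][CH:1]=[CH2:5])=[O:6])c1>>Clc1cccc([S:9][O:6][CH2:5][CH:1]=[CH2:4])c1`, the bond C5-O6 has to be made and the bond C4-S9 has to be broken. The step drawn here, read from left to right, is a [2,3]-sigmatropic rearrangement of an allylic sulfoxide or selenoxide (the Mislow-Evans type).

What is the molecule on the reactant side? It is an allylic sulfoxide. Its sulfur, S9, carries three groups as drawn: the oxygen O6, the methylene carbon C4 of the allyl chain, and a phenyl ring with a chlorine meta to the sulfur. S9 is drawn as a stereocentre with a defined configuration. The chain runs from C4 through C1, which bears one hydrogen, to the terminal methylene carbon C5.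

What is the molecule on the product side? It is a sulfenate ester. Here S9 has two neighbours, the ring carbon and O6, and it carries no drawn stereocentre. O6 links S9 to the allyl chain through C5.

Which further bonds change in the drawing? C5-C1 drops to a single bond, and C1-C4 rises to a double bond. S9-O6 drops to a single bond. C4 is now the terminal methylene carbon.

What shape do the reacting atoms take at the transition state? S9, O6, C5, C1 and C4 form a ring of five atoms.

The comparison is of electronic energies in the gas phase; the geometries come from B3LYP-D3(BJ)/def2-SVP and stay the same at both levels; reaction energies are differences between the reactant and the product, each at its lowest located minimum. This step's reaction energy reads -9.9 kcal/mol at B3LYP-D3(BJ)/def2-SVP and 1.8 kcal/mol at B3LYP-D3(BJ)/def2-TZVP: the reaction energy shifts by +11.7 kcal/mol; the reaction energy's sign turns between the two levels. In this class, with 139 steps counted, the same change of level shifts the reaction energy by +11.6 kcal/mol in the median, by +6.5 kcal/mol to +13.0 kcal/mol in eight of ten; this step is among those counted and lies inside that span. On a further step of the class, add 11.6 kcal/mol to the value at B3LYP-D3(BJ)/def2-SVP, and the result estimates its reaction energy at B3LYP-D3(BJ)/def2-TZVP, usually to within 5.1 kcal/mol (how far the span above reaches from its median); that margin is on the change of level alone. Applied to this step, the rule turns -9.9 kcal/mol into 1.7 kcal/mol (plus 11.6 kcal/mol), where B3LYP-D3(BJ)/def2-TZVP gives 1.8 kcal/mol, 0.1 kcal/mol away, inside the margin.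

How often such an estimate holds was counted on some computed cases of the class; for further cases it may hold less often.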